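Two ketones carry the change, `C[C:9](=[O:2])C(F)F` and `C[C:9](=[O:2])c1ncco1`. The first has a difluoromethyl group on C9, and the second has an oxazol-2-yl ring on that carbon; a methyl group sits on C9 in both. Each ketone meets the same bromine-bearing partner, `[O-][N+]#CBr`. The varied group therefore stands directly on an atom that gains a bond, and next to O2, the carbonyl oxygen that is also about to gain one.

The difluoromethyl member is drawn as `Br[C:5]#[N+:7][O-:4].C[C:9](C(F)F)=[O:2]>>C[C@:9]1(C(F)F)[O:4][N:7]=[C:5](Br)[O:2]1`, and the oxazol-2-yl member as `Br[C:5]#[N+:7][O-:4].C[C:9](c1ncco1)=[O:2]>>C[C@@:9]1(c2ncco2)[O:4][N:7]=[C:5](Br)[O:2]1`. Two bonds form, C5-O2 and O4-C9, and the atoms C9, O4, N7, C5 and O2 close into a ring of five atoms. As drawn, O2-C9 drops to a single bond, and C5-N7 drops to a double bond. Bromine stays on C5 throughout. What does the swap on C9 do to the barrier? And does it reach both new bonds at the transition state, or one of them?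

The barrier comes next. In what follows, energies are given in electronic energy at ωB97M-V/def2-TZVP//B3LYP-D3(BJ)/def2-SVP in the gas phase and a barrier is counted from the separated molecules, unless something else is named. In the calculation, from the oxazol-2-yl member to the difluoromethyl member the barrier in electronic energy above the separated molecules at ωB97M-V/def2-TZVP//B3LYP-D3(BJ)/def2-SVP in the gas phase goes down by 1.9 kcal/mol, from 11.7 kcal/mol to 9.8 kcal/mol.

How do the two transition states compare in their geometry? The varied group stands on C9. The bond to ask about next is O4-C9. The optimised structures have it this way: O4-C9 at the transition state of the difluoromethyl member, 2.11 Å, is shorter than that bond at the transition state of the oxazol-2-yl member, 2.23 Å.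

The other new bond joins C5 to O2, the oxygen on C9, one atom away from the varied group. What does C5-O2 look like in the two members? Here C5-O2 at the transition state of the oxazol-2-yl member, 1.92 Å, is shorter than that bond at the transition state of the difluoromethyl member, 2.00 Å.

How do the two new bonds compare inside each structure? For the two members in turn, O4-C9 at the transition state of the oxazol-2-yl member, 2.23 Å, is longer than C5-O2, 1.92 Å, and C5-O2 at the transition state of the difluoromethyl member, 2.00 Å, is shorter than O4-C9, 2.11 Å.

Distances are one measure, and bond orders are another. For these, bond orders are Wiberg bond orders in the IAO basis, at B3LYP-D3(BJ)/def2-SVP. How far have the forming bonds come? In the computed structures, the mean share of their change in bond order that the two forming bonds have made at the transition state of the oxazol-2-yl member, 28%, and that at the transition state of the difluoromethyl member, 28%, are about the same. Within the fluorinated case, O4-C9 and C5-O2 are about equally far along at the transition state of the difluoromethyl member.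

How evenly do the two bonds change? On this question, the synchronicity at the transition state of the difluoromethyl member, 0.96, is larger than that at the transition state of the oxazol-2-yl member, 0.90. And where on the path do these saddle points stand? Here the transition state is early in both members.

Where does the step end? Each product holds the closed ring, with bromine on C5 and the varied group still on C9. For the whole step, the reaction energy in electronic energy between the separate, relaxed molecules of the two sides at ωB97M-V/def2-TZVP//B3LYP-D3(BJ)/def2-SVP in the gas phase for the oxazol-2-yl member, -41.5 kcal/mol, is higher than that for the difluoromethyl member, -45.9 kcal/mol.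

Does the O4-C9 distance at the transition state go along with the barrier in this pair?

In this pair the lower barrier in electronic energy above the separated molecules at ωB97M-V/def2-TZVP//B3LYP-D3(BJ)/def2-SVP in the gas phase goes with the shorter O4-C9 distance at the transition state.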